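Start with what sits on the reacting atoms, as you would at the bench with a pencil. The small partner is `[CH:3]#[N+:9][NH-:8]`: C3 carries one hydrogen and is triply bonded to N9, N9 bears the formal plus charge, and N8 bears the formal minus charge and one hydrogen. The other partner is `COC(=O)O[C:7]1=[CH:6]CCCC1`, a six-membered ring with a double bond between C6 and C7. C7 carries the methoxycarbonyloxy group through oxygen, and its other neighbours are C6 and a ring methylene. C6 carries one hydrogen and a ring methylene.

Both ends of the small partner have to find a home on that double bond, and there are two ways to line them up. The first is drawn as `[CH:3]#[N+:9][NH-:8].COC(=O)O[C:7]1=[CH:6]CCCC1>>COC(=O)O[C@:7]12CCCC[C@H:6]1[CH:3]=[N:9][NH:8]2`. Here C3-C6 and N8-C7 form, and this is the methoxycarbonyloxy-bearing carbon at nitrogen path. The second is drawn as `[CH:3]#[N+:9][NH-:8].COC(=O)O[C:7]1=[CH:6]CCCC1>>COC(=O)O[C@:7]12CCCC[C@H:6]1[NH:8][N:9]=[CH:3]2`. Here C3-C7 and N8-C6 form, and this is the methoxycarbonyloxy-bearing carbon at carbon path. On both, the C6-C7 double bond drops to a single bond, the C3-N9 triple bond drops to a double bond, and the reacting atoms make a ring of five atoms.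

Someone choosing between these from the drawing alone might argue like the forecaster. The forecaster reasoned that the oxygen on C7 would push electron density onto C6. It reasoned that C3 would be the electrophilic end of the small partner and that N8 would be the nucleophilic end. The forecaster thought that C6 would attack C3 and that N8 would close onto C7. It judged that the crossed pairing would be mismatched. The forecaster argued that C7 would bond more easily to the slender nitrogen end than to the carbon end. The forecaster expected that the methoxycarbonyloxy-bearing carbon at nitrogen path would have the lower barrier.

Here the level is ωB97M-V/def2-TZVP//B3LYP-D3(BJ)/def2-SVP in the gas phase, energies are told in electronic energy and a barrier is measured from the separated molecules, save where something else is named. The blind forecast that the methoxycarbonyloxy-bearing carbon at nitrogen path would have the lower barrier does not hold: the barrier in electronic energy above the separated molecules at ωB97M-V/def2-TZVP//B3LYP-D3(BJ)/def2-SVP in the gas phase on the methoxycarbonyloxy-bearing carbon at carbon path, 11.2 kcal/mol, and that on the methoxycarbonyloxy-bearing carbon at nitrogen path, 10.8 kcal/mol, are about the same.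

How far apart are the new partners at the top of the pass? The optimised structure of one path has C3-C6 at 2.31 Å and N8-C7 at 2.34 Å at the transition state of the methoxycarbonyloxy-bearing carbon at nitrogen path. Its rival has C3-C7 at 2.25 Å and N8-C6 at 2.36 Å at the transition state of the methoxycarbonyloxy-bearing carbon at carbon path.

Now the two barriers side by side. The barrier in electronic energy above the separated molecules at ωB97M-V/def2-TZVP//B3LYP-D3(BJ)/def2-SVP in the gas phase of the methoxycarbonyloxy-bearing carbon at nitrogen path and that of the methoxycarbonyloxy-bearing carbon at carbon path lie 0.4 kcal/mol apart, which counts as about the same. The methoxycarbonyloxy-bearing carbon at nitrogen path and the methoxycarbonyloxy-bearing carbon at carbon path lie too close to name a winner.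

What do the two saddle points look like beyond those distances? The charges are IAO charges and the bond orders are of Wiberg's kind, in the IAO basis, at B3LYP-D3(BJ)/def2-SVP. The transition state is early in both paths. At the transition state of the methoxycarbonyloxy-bearing carbon at carbon path, C3-C7 and N8-C6 are about equally far along.

The atoms worth reading across the pair are N8 and C7. One saddle point carries a charge of -0.36 e on N8 at the transition state of the methoxycarbonyloxy-bearing carbon at nitrogen path and a charge of 0.19 e on C7. The other carries a charge of -0.34 e on N8 at the transition state of the methoxycarbonyloxy-bearing carbon at carbon path and a charge of 0.16 e on C7.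

And what of the two fused products? The reaction energy in electronic energy between the separate, relaxed molecules of the two sides at ωB97M-V/def2-TZVP//B3LYP-D3(BJ)/def2-SVP in the gas phase on the methoxycarbonyloxy-bearing carbon at nitrogen path, -74.7 kcal/mol, is lower than that on the methoxycarbonyloxy-bearing carbon at carbon path, -68.1 kcal/mol.

One last check is the level used for the geometries. The barrier in electronic energy above the separated molecules at B3LYP-D3(BJ)/def2-SVP in the gas phase on the methoxycarbonyloxy-bearing carbon at carbon path, 6.7 kcal/mol, and that on the methoxycarbonyloxy-bearing carbon at nitrogen path, 7.4 kcal/mol, are about the same.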